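In `O=C[C:6]([CH:9]=[C:4]=[O:7])=[O:2]` a formyl group sits on C6, the carbon that bears the carbonyl oxygen O2, and C6 is joined through C9 to the ketene carbon C4. The trifluoromethyl member, `FC(F)(F)[C:6]([CH:9]=[C:4]=[O:7])=[O:2]`, has a trifluoromethyl group on that same carbon and is otherwise identical. Each meets `[CH2:1]=[O:8]`, whose carbon is C1 and whose oxygen is O8, in the reaction drawn for the formyl member as `O=C[C:6]([CH:9]=[C:4]=[O:7])=[O:2].[CH2:1]=[O:8]>>O=C[C:6]1=[CH:9][C:4](=[O:7])[O:8][CH2:1][O:2]1`. Two bonds form, O2-C1 and C4-O8. The drawn product `O=C[C:6]1=[CH:9][C:4](=[O:7])[O:8][CH2:1][O:2]1` has a six-membered ring. The varied group stands on neither new bond: C6 forms none itself and is directly bonded to O2, an atom that does.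

From these structures the forecaster reasoned that both groups would withdraw electrons and pull in the same direction. The forecaster expected the trifluoromethyl group to act purely by induction and to make C4 more electrophilic. The forecaster thought that the formyl group would act by conjugation, but that this conjugation would also lower the energy of the reactant and partly cancel the benefit at the transition state. The forecaster concluded that the trifluoromethyl member should have the lower barrier and estimated the gap between the two members.

Barriers are counted from the separated molecules; unless something else is named they are given in electronic energy, in the gas phase, at ωB97M-V/def2-TZVP//B3LYP-D3(BJ)/def2-SVP. The blind forecast that the trifluoromethyl member would have the lower barrier holds: the barrier in electronic energy above the separated molecules at ωB97M-V/def2-TZVP//B3LYP-D3(BJ)/def2-SVP in the gas phase for the trifluoromethyl member, 2.3 kcal/mol, is lower than that for the formyl member, 3.9 kcal/mol. On the size of the difference, the blind forecast of 1.5 kcal/mol for the gap by which the trifluoromethyl member would lie below the other, both barriers taken in electronic energy above the separated molecules at ωB97M-V/def2-TZVP//B3LYP-D3(BJ)/def2-SVP in the gas phase, came out 0.1 kcal/mol too small, which counts as a hit. In the calculation, the barrier in electronic energy above the separated molecules at ωB97M-V/def2-TZVP//B3LYP-D3(BJ)/def2-SVP in the gas phase of the formyl member lies 1.6 kcal/mol above that of the trifluoromethyl member.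

The varied group stands next to O2, and the bond to ask about at each saddle point is O2-C1. Here O2-C1 at the transition state of the formyl member, 2.19 Å, is shorter than that bond at the transition state of the trifluoromethyl member, 2.25 Å. The second new bond is C4-O8, and each member sets it beside O2-C1: C4-O8 at the transition state of the formyl member, 2.10 Å, is shorter than O2-C1, 2.19 Å, while C4-O8 at the transition state of the trifluoromethyl member, 2.13 Å, is shorter than O2-C1, 2.25 Å. The charges are IAO charges and the bond orders are of Wiberg's kind, in the IAO basis, at B3LYP-D3(BJ)/def2-SVP. As to the place on the path, the transition state is early in both members. On the reacting atoms, the two members are about the same in the charge on O2, the charge on C4, the charge on C1 and the charge on O8, all at the transition state. The step ends in the ring product, where the reaction energy in electronic energy between the separate, relaxed molecules of the two sides at ωB97M-V/def2-TZVP//B3LYP-D3(BJ)/def2-SVP in the gas phase for the formyl member, -31.9 kcal/mol, is higher than that for the trifluoromethyl member, -34.1 kcal/mol. A second pair of barriers closes the comparison: the barrier in electronic energy above the separated molecules at B3LYP-D3(BJ)/def2-SVP in the gas phase for the trifluoromethyl member, -3.1 kcal/mol, is lower than that for the formyl member, -1.3 kcal/mol.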